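The forecaster could see the structures and the bonds that change, but it could see no number of the calculation. The drawing is this: `[N-:9]=[N+:6]=[O:5].COC(=O)[CH:3]=[C:4](C)C>>COC(=O)[C@H:3]1[N:9]=[N:6][O:5][C:4]1(C)C`. As drawn, from left to right, this step is a 1,3-dipolar cycloaddition of nitrous oxide to an alkene. Partner A is `[N-:9]=[N+:6]=[O:5]`, which bears O5, N6 and N9, and partner B is `COC(=O)[CH:3]=[C:4](C)C`, which bears C3 and C4.

Reading the drawing is simple enough. O5, N6 and N9 lie in a row, with N6 in the middle, and N6 bonds to neither carbon. C3 carries a hydrogen and the ester group, and C4 carries two methyl groups. O5-C4 and N9-C3 form as new bonds. C4-C3 drops to a single bond, and O5-N6 drops to a single bond. The product is a ring of five atoms.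

The forecaster reasoned that partner A would be a weak dipole and a very stable molecule. It would have to bend out of its straight line to reach the transition state, and its frontier orbitals should be poorly matched to those of partner B. The two methyl groups on C4 should add to the cost. The forecaster concluded that the barrier should be high.

On the two new bonds, the forecaster reasoned that the ester should draw density away from C3, and the two methyl groups should push density toward C4, but this polarity is probably backwards, since these groups leave C4 as the electron-poor end of the alkene. To the forecaster, N9 would be the more nucleophilic end of partner A, but this is probably mistaken too, since in nitrous oxide that role usually falls to the oxygen. The forecaster expected a tight N9-C3 contact at the transition state, and it expected a long O5-C4 contact.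

On the look of the transition state, the forecaster reasoned that heavy bending and a high barrier should move it forward along the path, and that the long second bond should keep it from being clearly late. The forecaster concluded that the transition state would be central.

Now to the energies. The setting, unless another is named: electronic energy, ωB97M-V/def2-TZVP//B3LYP-D3(BJ)/def2-SVP, the gas phase, with a barrier measured from the complex of the two partners. The price of getting the two partners into the shape of the transition state is the place to begin. The electronic distortion energy of partner A at B3LYP-D3(BJ)/def2-SVP in the gas phase, 35.9 kcal/mol, is larger than that of partner B, 10.7 kcal/mol. Once in that shape, the two partners meet with an electronic interaction energy of -22.3 kcal/mol between the two distorted partners at the transition state at B3LYP-D3(BJ)/def2-SVP in the gas phase. The 35.9 kcal/mol of electronic energy to distort partner A, the 10.7 kcal/mol of electronic energy to distort partner B and the electronic interaction energy of -22.3 kcal/mol between them add up to the barrier of 24.3 kcal/mol in electronic energy above the separated molecules at B3LYP-D3(BJ)/def2-SVP in the gas phase. The figure to work with for this step is a 32.3 kcal/mol barrier at ωB97M-V/def2-TZVP//B3LYP-D3(BJ)/def2-SVP in the gas phase, in electronic energy, above the complex of the two partners. The blind forecast of 31.0 kcal/mol for the barrier in electronic energy above the complex of the two partners at ωB97M-V/def2-TZVP//B3LYP-D3(BJ)/def2-SVP in the gas phase proved 1.3 kcal/mol too low, which counts as a hit. For the whole step the calculation has a reaction energy of -4.9 kcal/mol at ωB97M-V/def2-TZVP//B3LYP-D3(BJ)/def2-SVP in the gas phase, in electronic energy, between the minima at the two ends of the path.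

Next comes the geometry. The path has a single stage, and the transition state has a single imaginary frequency of 443i cm-1. At the saddle point the reacting atoms form a ring of five atoms, and the carbonyl group on C3 is s-cis. Take the oxygen end of partner A. The optimised structure has O5-C4 measuring 2.03 Å at the transition state. The forecast of 2.45 Å for O5-C4 proved 0.42 Å too long. On the nitrogen end the same structure has N9-C3 measuring 2.03 Å. The forecast of 2.05 Å for N9-C3 proved 0.02 Å too long, which counts as a hit. The finished ring has O5-C4 measuring 1.46 Å at the product end of the path and N9-C3 measuring 1.47 Å.

The remaining question is the look of the transition state. Bond orders are Wiberg bond orders in the IAO basis and charges are IAO charges, at B3LYP-D3(BJ)/def2-SVP. The new bonds stand at a bond order of 0.34 for O5-C4 at the transition state and a bond order of 0.43 for N9-C3. The bonds present from the start stand at a bond order of 1.36 for C4-C3, a bond order of 1.37 for O5-N6 and a bond order of 2.09 for N9-N6. O5-C4 has covered 38% of the way to its product bond order, and N9-C3 has covered 44% of the way to its product bond order. The two forming bonds have made 41% of their change in bond order on average. The blind forecast that the transition state would be central holds: the transition state is central.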